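`C[C:4]1(C)[C:9](=O)[CH:1]=[C:6]1Cl`

Start with the four-membered ring. C4 carries two methyl groups, C9 carries the carbonyl oxygen, C6 carries the chlorine and C1 carries one hydrogen. C9 sits between C4 and C1, and C6 closes the ring between C1 and C4. Drawn out, the step is `C[C:4]1(C)[C:9](=O)[CH:1]=[C:6]1Cl>>C[C:4](C)=[C:6](Cl)[CH:1]=[C:9]=O`.

As drawn, from left to right, this step is an electrocyclic ring opening of a cyclobutenone to a vinylketene.

C9-C4 breaks, so the ring is gone. C1-C6 drops to a single bond, C6-C4 rises to a double bond and C9-C1 rises to a double bond. That leaves C9 in the middle of a ketene, with the chlorine still on C6 and both methyl groups still on C4. Two questions come up: how high is the climb, and where does the step end?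

The forecaster reasoned that opening the small ring should release energy. It thought the ketene would take some of that back, since a ketene should be a less stable carbonyl arrangement than a ketone. The forecaster expected the gain from the ring to outweigh the cost of the ketene, so that the product should lie below the reactant. The forecaster reasoned that C9-C4 would need heavy stretching for the conjugation of the ketene to develop. It reasoned that the two methyl groups on C4 should lower the barrier slightly.

Now for the numbers. The level is ωB97M-V/def2-TZVP//B3LYP-D3(BJ)/def2-SVP in the gas phase and the energies are given in electronic energy, unless something else is named; a barrier is counted from the minimum at the reactant end of the path. The calculation finds a barrier in electronic energy above the minimum at the reactant end of the path at ωB97M-V/def2-TZVP//B3LYP-D3(BJ)/def2-SVP in the gas phase that comes to 29.6 kcal/mol. The blind forecast of 27.0 kcal/mol for the barrier in electronic energy above the minimum at the reactant end of the path at ωB97M-V/def2-TZVP//B3LYP-D3(BJ)/def2-SVP in the gas phase lies 2.6 kcal/mol under the calculated value.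

The saddle point stays the same from here, and only the bookkeeping changes. With the vibrations counted, the step shows a barrier in electronic energy with zero-point energy above the minimum at the reactant end of the path at ωB97M-V/def2-TZVP//B3LYP-D3(BJ)/def2-SVP in the gas phase that comes to 27.9 kcal/mol. The enthalpy of activation is the heat content of the saddle point minus that of the reactant, with zero-point and thermal energy counted in. Next comes a barrier in enthalpy above the minimum at the reactant end of the path at ωB97M-V/def2-TZVP//B3LYP-D3(BJ)/def2-SVP in the gas phase that comes to 27.9 kcal/mol. Moving on, the same saddle point has a barrier in free energy (harmonic, 1 atm) above the minimum at the reactant end of the path at ωB97M-V/def2-TZVP//B3LYP-D3(BJ)/def2-SVP in the gas phase that comes to 27.8 kcal/mol. A different handling of the low modes gives a barrier in free energy (low modes after Grimme, 1 atm) above the minimum at the reactant end of the path at ωB97M-V/def2-TZVP//B3LYP-D3(BJ)/def2-SVP in the gas phase that comes to 27.8 kcal/mol. A change of standard state gives a barrier in free energy (harmonic, 1 M) above the minimum at the reactant end of the path at ωB97M-V/def2-TZVP//B3LYP-D3(BJ)/def2-SVP in the gas phase that comes to 27.8 kcal/mol. Both changes at once give a barrier in free energy (low modes after Grimme, 1 M) above the minimum at the reactant end of the path at ωB97M-V/def2-TZVP//B3LYP-D3(BJ)/def2-SVP in the gas phase that comes to 27.8 kcal/mol.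

Now the end of the step. The product sits at a 0.9 kcal/mol reaction energy in electronic energy between the minima at the two ends of the path at ωB97M-V/def2-TZVP//B3LYP-D3(BJ)/def2-SVP in the gas phase. The blind forecast of -4.0 kcal/mol for the reaction energy in electronic energy between the minima at the two ends of the path at ωB97M-V/def2-TZVP//B3LYP-D3(BJ)/def2-SVP in the gas phase lies 4.9 kcal/mol under the calculated value. The same two minima show a -1.3 kcal/mol reaction energy in electronic energy between the minima at the two ends of the path at B3LYP-D3(BJ)/def2-SVP in the gas phase.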